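`Br[C:3]([CH:8]=[C:5]=[O:9])=[O:4].[CH2:7]=[O:6]`

Two bonds form, O4-C7 and C5-O6, in `Br[C:3]([CH:8]=[C:5]=[O:9])=[O:4].[CH2:7]=[O:6]>>Br[C:3]1=[CH:8][C:5](=[O:9])[O:6][CH2:7][O:4]1`. O4 is the carbonyl oxygen on C3, C7 the carbon of formaldehyde, C5 the central carbon of the ketene, and O6 the oxygen of formaldehyde. Nothing breaks outright: O4-C3 drops to a single bond, C8-C5 drops to a single bond, C7-O6 drops to a single bond, and C3-C8 rises to a double bond. The product is a six-membered ring.

What is changed between the two reactions? In the bromo member, `[O:9]=[C:5]=[CH:8][C:3](=[O:4])Br`, C3 carries bromine. In the (methoxycarbonyl)methyl member, `COC(=O)C[C:3](=[O:4])[CH:8]=[C:5]=[O:9]`, C3 carries that ester-bearing group. The varied group therefore sits on an atom that takes part in neither new bond, yet C3 is bonded to O4, one end of a new bond, and C3 itself has two bonds that change order. Does the change reach the barrier? Does it reach the two new bonds alike?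

How high is the barrier in each member? Unless something else is named, an energy here is an electronic energy at ωB97M-V/def2-TZVP on geometries from B3LYP-D3(BJ)/def2-SVP in the gas phase, and a barrier is counted from the separated molecules. For this pair, from the bromo member to the (methoxycarbonyl)methyl member the barrier in electronic energy above the separated molecules at ωB97M-V/def2-TZVP//B3LYP-D3(BJ)/def2-SVP in the gas phase goes down by 1.7 kcal/mol, from 5.3 kcal/mol to 3.6 kcal/mol.

What happens at the new bond beside the group? O4 is the neighbour of C3, so O4-C7 is the bond to ask about now. In the optimised structures, O4-C7 at the transition state of the bromo member, 2.15 Å, and that bond at the transition state of the (methoxycarbonyl)methyl member, 2.16 Å, are about the same.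

And the other new bond? It ends on C5, which is joined to C3 through C8. At that end of the reacting ring, C5-O6 at the transition state of the (methoxycarbonyl)methyl member, 2.12 Å, is longer than that bond at the transition state of the bromo member, 1.93 Å.

How do the two distances stand within each member? O4-C7 at the transition state of the bromo member, 2.15 Å, is longer than C5-O6, 1.93 Å, and C5-O6 at the transition state of the (methoxycarbonyl)methyl member, 2.12 Å, is shorter than O4-C7, 2.16 Å.

The bond orders are of Wiberg's kind, in the IAO basis, at B3LYP-D3(BJ)/def2-SVP. How far have the two new bonds come at the saddle point? The mean share of their change in bond order that the two forming bonds have made at the transition state of the bromo member, 26%, is larger than that at the transition state of the (methoxycarbonyl)methyl member, 18%, and the transition state is early in both members.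

How evenly do they change? The synchronicity at the transition state of the (methoxycarbonyl)methyl member, 0.97, is larger than that at the transition state of the bromo member, 0.77. Bond by bond, C5-O6 and O4-C7 are about equally far along at the transition state of the (methoxycarbonyl)methyl member.

Where does the step end? With the ring complete, the reaction energy in electronic energy between the separate, relaxed molecules of the two sides at ωB97M-V/def2-TZVP//B3LYP-D3(BJ)/def2-SVP in the gas phase for the (methoxycarbonyl)methyl member, -35.0 kcal/mol, is lower than that for the bromo member, -24.6 kcal/mol.

Which distance at the transition state goes along with the barrier in this pair?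

In this pair the lower barrier in electronic energy above the separated molecules at ωB97M-V/def2-TZVP//B3LYP-D3(BJ)/def2-SVP in the gas phase goes with the longer C5-O6 distance at the transition state.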